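`[CH2:2]=[O+:9][O-:1].CS(=O)(=O)[C:4](C)=[CH2:3]>>CS(=O)(=O)[C:4]1(C)[CH2:2][O:9][O:1][CH2:3]1`

`[CH2:2]=[O+:9][O-:1].CN(C)C(=O)[C:4](C)=[CH2:3]>>CN(C)C(=O)[C:4]1(C)[CH2:2][O:9][O:1][CH2:3]1`

One class holds both reactions shown: taken from left to right as drawn, either one is a 1,3-dipolar cycloaddition of a carbonyl oxide to an alkene.

Both reactions share one left-hand molecule, the carbonyl oxide: its carbon C2 is double-bonded to the central oxygen O9, which bears a positive formal charge and is singly bonded to the terminal oxygen O1, which bears a negative one. Beside it on each left-hand side stands an alkene in which C4 is double-bonded to the methylene carbon C3. Each right-hand side is one neutral molecule. In both members C2-C4 forms and O1-C3 forms, C2-O9 drops to a single bond, and C4-C3 drops to a single bond. The formal charges on O9 and O1 are gone on the right-hand side. The ring of each product has five members: two adjacent oxygen atoms and three carbon atoms. One group is changed. In the methylsulfonyl member C4 bears a methylsulfonyl group, attached through sulfur; in the dimethylcarbamoyl member C4 bears a dimethylcarbamoyl group, attached through its carbonyl carbon. On both sides of each reaction the group stands directly on C4, an atom whose bonds change: an alkene carbon on the left, a ring carbon bonded to C2 and C3 on the right.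

For both members the reaction energy is taken between the separate, relaxed molecules of the two sides, right-hand side less left-hand side; the structures of reactants and products were optimised once, in the gas phase, and both media use them; the level B3LYP-D3(BJ)/def2-SVP and electronic energy are common to the four reaction energies; two reaction energies within 1.0 kcal/mol of each other are too close to call; otherwise the more negative one is named as the lower. In the gas phase the reaction energy of the methylsulfonyl member is -69.1 kcal/mol and that of the dimethylcarbamoyl member -64.1 kcal/mol; the methylsulfonyl member's reaction energy is the lower of the two, by 5.0 kcal/mol. For the reaction energy in a conductor-like polarizable continuum model of toluene the calculation returns -66.3 kcal/mol for the methylsulfonyl member and -62.0 kcal/mol for the dimethylcarbamoyl member: a difference of 4.3 kcal/mol, and the methylsulfonyl member lies lower. On paper, the dimethylcarbamoyl member's reaction forwards and the methylsulfonyl member's backwards add up to an exchange, whose energy is the dimethylcarbamoyl member's reaction energy less the methylsulfonyl member's. The step from the gas phase to the conductor-like model of toluene changes the reaction energy of the methylsulfonyl member by +2.8 kcal/mol and that of the dimethylcarbamoyl member by +2.1 kcal/mol; the difference was +5.0 kcal/mol and becomes +4.3 kcal/mol: a change of 0.7 kcal/mol. In this class, where 196 pairs of 175 reactions are counted, a pair's difference changes by a median of 0.3 kcal/mol, against 2.3 kcal/mol for a reaction energy alone, both as sizes; in eight pairs out of ten the change is 0.6 kcal/mol or less; ranking is possible in the gas phase for 136 pairs: in the conductor-like model of toluene the ranking comes out the same in 130, opposite in none, too close to call in 6; that count includes this pair. For a pair of the class that was not counted, the difference in the gas phase is kept as the estimate in the conductor-like model of toluene, with 0.6 kcal/mol either way covering eight cases out of ten; the ranking is kept in 130 of 136 ranked pairs; for a single reaction energy the median shift is 2.3 kcal/mol, two times the difference's 0.3 kcal/mol or more; the accuracy of the continuum model is not what these counts test. This pair's own difference changes by 0.7 kcal/mol between the two settings, outside the rule's 0.6 kcal/mol; and the methylsulfonyl member keeps the lower reaction energy from the gas phase to the conductor-like model of toluene.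

How often such an estimate holds was counted on some computed cases of the class; for further cases it may hold less often.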